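The reaction as drawn is `c1ccc(O[C:1]([CH:2]=[C:8]=[O:10])=[O:3])cc1.C[C:6](C(F)(F)F)=[O:7]>>C[C@:6]1(C(F)(F)F)[O:3][C:1](Oc2ccccc2)=[CH:2][C:8](=[O:10])[O:7]1`. Take the groups around the reacting atoms in the left-hand molecule. C1 is the carbon of a phenyl ester: it bears the carbonyl oxygen O3 and the phenoxy group, and its third bond runs to C2. C2 carries one hydrogen and is doubly bonded to C8, and C8 is doubly bonded to O10, so C2, C8 and O10 make up a ketene unit joined directly to the ester carbonyl. The other molecule is a ketone. Its carbonyl carbon C6 carries a methyl group and a trifluoromethyl group, and O7 is its carbonyl oxygen.

Now walk around the product. Start at C6, go to O3, on to C1, C2 and C8, through O7 and back to C6: that is a ring of six atoms, four carbons and two oxygens. Two bonds form to close it, O3-C6 and C8-O7, and none breaks outright. The carbonyl oxygen O3 of the ester ends up on the ketone carbon, and the ketone oxygen O7 ends up on the central ketene carbon C8. The rest is a reshuffling of double bonds. C6-O7 drops to a single bond. O3-C1 drops to a single bond, and so does C2-C8. C1-C2 rises to a double bond. In the product C1 bears the phenoxy group, O3 and that double bond to C2, and C8 keeps O10 as a carbonyl oxygen. C6 holds the methyl group, the trifluoromethyl group, O3 and O7, four different groups, and the product is drawn as one mirror form at that centre.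

Energies are electronic, at B3LYP-D3(BJ)/def2-SVP; the barrier is counted from the complex of the two partners; each number in a solvent rests on single points at the gas-phase geometries and is set against the gas phase; 0.5 kcal/mol or less counts as about the same. For this step the calculation gives a barrier of 8.4 kcal/mol in the gas phase. Acetonitrile raises the barrier by 1.4 kcal/mol in the conductor-like model and raises it by 1.0 kcal/mol in SMD. Toluene raises the barrier by 0.7 kcal/mol in the conductor-like model and raises it by 0.4 kcal/mol in SMD: the second counts as about the same as in the gas phase. In the conductor-like model the barrier comes out 0.7 kcal/mol higher in acetonitrile than in toluene. The charges are IAO charges. The labelled atoms are the seven marked in the reaction as drawn, C1, C2, O3, C6, O7, C8 and O10: at them O3-C6 and C8-O7 form, C1-C2 rises to a double bond, and O3-C1, C2-C8 and C6-O7 drop to single bonds. At the transition state the labelled atoms bear 0.11 e more charge, signs aside, than at the reactant end of the path. Take 100 steps computed alike whose labelled atoms bear over 0.10 e more charge, signs aside, at the transition state: acetonitrile in the conductor-like model lowers the barrier in 62 of them, leaves it about the same in 21 and raises it in 17; this step is among the 17 with the higher barrier; in SMD acetonitrile raises this step's barrier.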